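`[CH2:5]=[O+:8][O-:9].FC(F)C[OH:7]`

C5 carries two hydrogens and is doubly bonded to O8. O8 bears a formal positive charge, and O9, bonded to it, bears a formal negative charge. O7 is the hydroxyl oxygen of a two-carbon alcohol: it sits on a methylene group, and the neighbouring carbon carries two fluorines and one hydrogen. The step as drawn is `[CH2:5]=[O+:8][O-:9].FC(F)C[OH:7]>>FC(F)C[O:7][CH2:5][O:8][OH:9]`. The step drawn here, read from left to right, is an addition of the O-H bond of a single water or alcohol molecule across a carbonyl oxide, computed in the gas phase.

What stands on the product side? One neutral open-chain molecule stands there, with no formal charges. In it, C5 is a methylene group between O7 and O8, O8 is bonded to O9, and O9 ends the chain with the former H7.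

Which bonds are new, and which are gone? C5-O7 forms and joins the two molecules. H7 passes from O7 to O9, so O7-H7 breaks and O9-H7 forms. C5-O8 drops to a single bond.

Both levels are run on one set of geometries, from B3LYP-D3(BJ)/def2-SVP; the energies are electronic, in the gas phase; each reaction energy is taken between the separate, relaxed molecules of the two sides. This step's reaction energy is -55.1 kcal/mol at B3LYP-D3(BJ)/def2-SVP and -48.0 kcal/mol at B3LYP-D3(BJ)/def2-TZVP; the shift is +7.1 kcal/mol. Within the class, over 95 counted steps, the shift has a median of +8.8 kcal/mol, eight of ten from +6.6 kcal/mol to +10.3 kcal/mol; this step is among those counted and lies inside that span. Given a further step of the class, the class's rule gives its reaction energy at B3LYP-D3(BJ)/def2-TZVP as the one at B3LYP-D3(BJ)/def2-SVP plus 8.8 kcal/mol, allowing 2.2 kcal/mol (how far the span above reaches from its median); it is the shift's spread that the margin measures: how near either level comes to the true value is another matter. For this step the rule yields -55.1 kcal/mol plus 8.8 kcal/mol, that is -46.3 kcal/mol; at B3LYP-D3(BJ)/def2-TZVP the calculation gives -48.0 kcal/mol; the difference, 1.7 kcal/mol, is inside the margin.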